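Start with what you can see on the drawing. In `C[C:6](C)=[CH2:1]`, C6 carries two methyl groups and C1 is the methylene end of the double bond. In `C[CH2:3][O:4][CH:7]=O`, C3 carries a methyl group and H3, and O4 joins C3 to the formyl carbon C7. Now compare `C[C:6](C)([O:4][CH:3](C)[CH:7]=O)[CH3:1]`. What has to happen to get you there? You can read it off: C3-C7, C1-H3 and C6-O4 form, C3-H3 and C7-O4 break, and C6-C1 drops to a single bond. So H3 moves from C3 to C1, O4 ends up on C6, and the formyl group moves from O4 to C3.

What might you guess from the structures alone? The forecaster reasoned that the ester oxygen should be a poor nucleophile toward an unactivated alkene. It reasoned that the formyl carbon would have to bridge O4 and C3 in a three-centre arrangement. The forecaster concluded that the barrier should stand well above those of ordinary ene reactions. The hydrogen transfer and C6-O4 were expected to develop first, because together they would resemble an ene addition. The forecaster argued that the formyl carbon would swing from O4 to C3 only after C6-O4 was largely made. The forecaster pictured that as two stages passing through one saddle. The forecaster judged that the transition state should be late because the heavy-atom shift would still be under way at the saddle.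

Now to the calculation. The level is B3LYP-D3(BJ)/def2-SVP in the gas phase and the energies are given in electronic energy, unless something else is named; a barrier is counted from the complex of the two partners. By bond order is meant the Wiberg bond order in the IAO basis, by charge the IAO charge. Keep your eye on H3 and its two carbons, C1 and C3: 1% into the stretch of the path in which the bonds change, the electronic energy at B3LYP-D3(BJ)/def2-SVP in the gas phase stands at 30.9 kcal/mol above the complex of the two partners; C3-C7 is 2.33 Å long (bond order 0.02), C1-H3 is 1.94 Å long (0.05), C6-O4 is 2.24 Å long (0.05), C3-H3 is 1.11 Å long (0.88), C7-O4 is 1.34 Å long (1.02).

Where does the transition state lie? The transition state comes at 39% of the stretch of the path in which the bonds change. The blind forecast that the transition state would be late does not hold: judged by how far the bond changes have come at the transition state, 55% on average (under 40% early, over 60% late), the transition state is central; the per cent of the stretch says where it lies on the way, which is another measure. How high is that saddle? The calculation gives a barrier in electronic energy above the complex of the two partners at ωB97M-V/def2-TZVP//B3LYP-D3(BJ)/def2-SVP in the gas phase that comes to 83.1 kcal/mol. Beside it stands a barrier in electronic energy above the complex of the two partners at B3LYP-D3(BJ)/def2-SVP in the gas phase that comes to 74.2 kcal/mol. The blind forecast of 65.0 kcal/mol for the barrier in electronic energy above the complex of the two partners at B3LYP-D3(BJ)/def2-SVP in the gas phase lies 9.2 kcal/mol under the calculated value.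

Do the bonds change together or one after the other? Along the path C3-H3 and C1-H3 change together, and along the path C1-H3 changes before C3-C7. Along the path C6-O4 lags behind C1-H3. Now C6-O4 against C3-C7. The blind forecast that C6-O4 would change before C3-C7 along the path has the numbers leaning its way: they put C6-O4 ahead, though not by enough on every measure for a firm call. And the shape of the whole path? The forecast that the path would run in two stages does not hold: the path runs in one stage.

Now watch C7 and its two partners, C3 and O4: 49% into the stretch of the path in which the bonds change, the electronic energy at B3LYP-D3(BJ)/def2-SVP in the gas phase stands at 72.7 kcal/mol above the complex of the two partners; C3-C7 is 2.02 Å long (bond order 0.38), C1-H3 is 1.11 Å long (0.91), C6-O4 is 1.81 Å long (0.50), C3-H3 is 2.29 Å long (0.04), C7-O4 is 1.45 Å long (0.77). At 49% of that stretch the path is not yet at its end: the energy there lies 76.4 kcal/mol above the minimum at the product end of the path. Overall the step has a reaction energy in electronic energy between the minima at the two ends of the path at B3LYP-D3(BJ)/def2-SVP in the gas phase that comes to -3.7 kcal/mol.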